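`CC[S@@:2](=O)C(C)C.C[C:3](=[O:4])[O:6][OH:8]`

How high is the barrier of the step below, and what is to be allowed for on a next step of its class? Sulfur S2 in `CC[S@@](=O)C(C)C` carries an ethyl group, an isopropyl group and one oxygen. In the partner `C[C:3](=[O:4])[O:6][OH:8]`, carbon C3 carries a methyl group, the double-bonded O4 and the single-bonded O6; O6 is joined to O8, and O8 carries hydrogen H8. The step as drawn is `CC[S@@:2](=O)C(C)C.C[C:3](=[O:4])[O:6][OH:8]>>CC[S@@:2](=O)(C(C)C)=[O:8].C[C:3]([OH:4])=[O:6]`. As drawn, from left to right, this step is an oxidation of a sulfoxide to a sulfone by a peracid. The barrier is computed for the neutral sulfoxide and the neutral peracid in the gas phase, so it gives no rate, and this step alone does not show how a sulfoxide compares with its sulfide. The new bond S2-O8 forms, and O8-O6 breaks, which takes O8 from the peroxide chain of the peracid to the sulfur. O8-H8 breaks as well, and H8-O4 forms, which places the hydrogen on the former carbonyl oxygen. C3-O4 drops to a single bond, and O6-C3 rises to a double bond. The products are `CC[S:2](=O)(=[O:8])C(C)C`, in which S2 now bears two oxygens, and `C[C:3](=[O:6])[OH:4]`, in which C3 bears a hydroxyl group through O4. The geometries come from B3LYP-D3(BJ)/def2-SVP; the barriers, electronic energies in the gas phase, count from the separated molecules. +12.5 kcal/mol: by so much this step's barrier moves from B3LYP-D3(BJ)/def2-SVP, 3.2 kcal/mol, to ωB97M-V/def2-TZVP, 15.7 kcal/mol. For that change the class's median is +11.9 kcal/mol over 44 steps computed alike; eight of ten lie between +11.0 kcal/mol and +13.0 kcal/mol; this step lies inside that span. Take the barrier at B3LYP-D3(BJ)/def2-SVP of a next step computed alike and add the median of its class; the barrier at ωB97M-V/def2-TZVP should lie within 1.1 kcal/mol of that: the sum lay that near in eight of ten or more of the steps counted. On this step itself the barrier at B3LYP-D3(BJ)/def2-SVP lies 12.5 kcal/mol from the one at ωB97M-V/def2-TZVP; the median added brings it to 15.1 kcal/mol, 0.6 kcal/mol away: within the allowance. This step is itself among the 44 steps counted.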